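`Brc1cc[c:8]2c(c1)[c:5]([C:7](=[O:4])[O-:6])[n:1][o:2]2`

C5 of the five-membered ring carries the carboxylate group: C7, with O4 and O6 on it, and the formal negative charge on O6. Next to C5 in the ring stands N1, N1 is joined to O2, and O2 is joined to C8 of the fused benzene ring, which also bears a bromine.

The step as drawn is `Brc1cc[c:8]2c(c1)[c:5]([C:7](=[O:4])[O-:6])[n:1][o:2]2>>[O:4]=[C:7]=[O:6].Brc1cc[c:8]([O-:2])c([C:5]#[N:1])c1`.

The step drawn here, read from left to right, is a Kemp decarboxylation, in which a 1,2-benzisoxazole-3-carboxylate loses carbon dioxide as the N-O bond breaks, drawn as one step.

Two bonds break, C7-C5 and N1-O2. C7 leaves with O4 and O6 as carbon dioxide, C5 and N1 end as the cyano group, and the formal negative charge ends on O2.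

How high is the saddle point between these two ends? For that count, unless the sentence names something else, read every energy as electronic energy at ωB97M-V/def2-TZVP on geometries from B3LYP-D3(BJ)/ma-def2-SVP (with p functions on hydrogen) in a conductor-like polarizable continuum model of acetonitrile and every barrier as measured from the reactant at its lowest located minimum; the geometries were optimised in that medium too. Between the two ends the calculation finds a 28.0 kcal/mol barrier above the reactant at its lowest located minimum, in electronic energy at ωB97M-V/def2-TZVP//B3LYP-D3(BJ)/ma-def2-SVP (with p functions on hydrogen) in a conductor-like polarizable continuum model of acetonitrile.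

What becomes of that number once the vibrations enter, beginning with zero-point energy? The step then carries a 25.1 kcal/mol barrier above the reactant at its lowest located minimum, in electronic energy with zero-point energy at ωB97M-V/def2-TZVP//B3LYP-D3(BJ)/ma-def2-SVP (with p functions on hydrogen) in a conductor-like polarizable continuum model of acetonitrile.

And the next kind of energy, enthalpy? Here the step carries a 25.7 kcal/mol barrier above the reactant at its lowest located minimum, in enthalpy at ωB97M-V/def2-TZVP//B3LYP-D3(BJ)/ma-def2-SVP (with p functions on hydrogen) in a conductor-like polarizable continuum model of acetonitrile.

What does free energy make of it? The computed saddle point stands at a 24.6 kcal/mol barrier above the reactant at its lowest located minimum, in free energy (harmonic, 1 atm) at ωB97M-V/def2-TZVP//B3LYP-D3(BJ)/ma-def2-SVP (with p functions on hydrogen) in a conductor-like polarizable continuum model of acetonitrile.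

How much hangs on the soft vibrations? The treatment of low modes after Grimme gives each vibration an entropy between that of a harmonic oscillator and that of a free rotor, the closer to the rotor the softer the vibration, and it leaves zero-point energy and enthalpy harmonic. With it the step carries a 24.7 kcal/mol barrier above the reactant at its lowest located minimum, in free energy (low modes after Grimme, 1 atm) at ωB97M-V/def2-TZVP//B3LYP-D3(BJ)/ma-def2-SVP (with p functions on hydrogen) in a conductor-like polarizable continuum model of acetonitrile.

Does the standard state touch these free energies? The harmonic count gives a 24.6 kcal/mol barrier above the reactant at its lowest located minimum, in free energy (harmonic, 1 M) at ωB97M-V/def2-TZVP//B3LYP-D3(BJ)/ma-def2-SVP (with p functions on hydrogen) in a conductor-like polarizable continuum model of acetonitrile. The count after Grimme gives a 24.7 kcal/mol barrier above the reactant at its lowest located minimum, in free energy (low modes after Grimme, 1 M) at ωB97M-V/def2-TZVP//B3LYP-D3(BJ)/ma-def2-SVP (with p functions on hydrogen) in a conductor-like polarizable continuum model of acetonitrile.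

From where is the climb counted? The reactant is a single species, and the path also begins in a minimum of its own. That starting point gives a 28.0 kcal/mol barrier above the minimum at the reactant end of the path, in electronic energy at ωB97M-V/def2-TZVP//B3LYP-D3(BJ)/ma-def2-SVP (with p functions on hydrogen) in a conductor-like polarizable continuum model of acetonitrile.

Where does the step lead?

The step has a -25.4 kcal/mol reaction energy between the minima at the two ends of the path, in electronic energy at ωB97M-V/def2-TZVP//B3LYP-D3(BJ)/ma-def2-SVP (with p functions on hydrogen) in a conductor-like polarizable continuum model of acetonitrile.

The path shows a -24.1 kcal/mol reaction energy between the minima at the two ends of the path, in electronic energy at B3LYP-D3(BJ)/ma-def2-SVP (with p functions on hydrogen) in a conductor-like polarizable continuum model of acetonitrile.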